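Which groups sit on the reacting atoms? The drawing has to answer that before anything else: `O=[c:2]1[o:6][n:7][c:4](-[c:3]2ccc(-c3cccnc3)s2)[o:8]1>>O=[C:2]=[O:6].c1cncc(-c2cc[c:3]([N:7]=[C:4]=[O:8])s2)c1`. The reactant holds a five-membered ring of two carbons, two oxygens and one nitrogen. C2 carries a carbonyl oxygen and is bonded to O6 and O8. N7 is bonded to O6 and to C4, and C4 bears the thiophene ring through C3. C3 stands next to the ring sulfur, and the thiophene also carries a pyridine ring. C3-N7 forms, and C3-C4, N7-O6 and C2-O8 break. C4-O8 rises to a double bond, and O6-C2 rises to a double bond.

As drawn, from left to right, this step is a loss of carbon dioxide from a dioxazolone to an isocyanate (the Lossen type).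

What would one expect from these structures alone? The forecaster reasoned that N7-O6 was the weak link and that its cleavage was what the barrier was mostly about. The forecaster expected the loss of carbon dioxide to provide a strong driving force that should hold the barrier down. It reasoned that the thienyl group should migrate readily. The forecaster expected a large release of energy from the whole step. It reasoned that trading a weak nitrogen-oxygen single bond for carbon-oxygen and carbon-nitrogen double bonds would be worth a great deal, but it was mistaken to count a carbon-nitrogen double bond as a gain, since C4-N7 is already double in the dioxazolone.

A height means nothing until its terms are fixed. Energies are given in electronic energy at ωB97M-V/def2-TZVP//B3LYP-D3(BJ)/def2-SVP in the gas phase and a barrier is counted from the reactant at its lowest located minimum, unless something else is named.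

How high is the climb, then? The calculation finds a 44.1 kcal/mol barrier above the reactant at its lowest located minimum, in electronic energy at ωB97M-V/def2-TZVP//B3LYP-D3(BJ)/def2-SVP in the gas phase. The blind forecast of 32.0 kcal/mol for the barrier in electronic energy above the reactant at its lowest located minimum at ωB97M-V/def2-TZVP//B3LYP-D3(BJ)/def2-SVP in the gas phase came out 12.1 kcal/mol too low.

Does the answer depend on where the count begins? One other start is available, and it yields a 43.5 kcal/mol barrier above the minimum at the reactant end of the path, in electronic energy at ωB97M-V/def2-TZVP//B3LYP-D3(BJ)/def2-SVP in the gas phase.

Does it depend on the functional? One set of structures, the saddle point and the minima on both sides as optimised at B3LYP-D3(BJ)/def2-SVP, gives a barrier in electronic energy above the reactant at its lowest located minimum in the gas phase of 40.5 kcal/mol at B3LYP-D3(BJ)/def2-SVP, 45.3 kcal/mol at PBE0-D3(BJ)/def2-TZVP, 48.2 kcal/mol at ωB97X-D/def2-SVP and 44.1 kcal/mol at ωB97M-V/def2-TZVP. Set against the method that built the geometries, from B3LYP-D3(BJ)/def2-SVP to PBE0-D3(BJ)/def2-TZVP//B3LYP-D3(BJ)/def2-SVP the barrier, counted from the reactant at its lowest located minimum, rises by 4.8 kcal/mol; both barriers are in electronic energy in the gas phase. Likewise, from B3LYP-D3(BJ)/def2-SVP to ωB97X-D/def2-SVP//B3LYP-D3(BJ)/def2-SVP the barrier, counted from the reactant at its lowest located minimum, rises by 7.7 kcal/mol; both barriers are in electronic energy in the gas phase.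

What of a surrounding medium? At B3LYP-D3(BJ)/def2-SVP, in electronic energy, a conductor-like polarizable continuum model of acetonitrile in place of the gas phase moves the barrier, counted from the reactant at its lowest located minimum, by 0.8 kcal/mol: the two values count as about the same. Next, at B3LYP-D3(BJ)/def2-SVP, in electronic energy, the SMD (solvation model based on density) continuum model of acetonitrile in place of the gas phase moves the barrier, counted from the reactant at its lowest located minimum, by 0.9 kcal/mol: the two values count as about the same. A second solvent comes into question too: at B3LYP-D3(BJ)/def2-SVP, in electronic energy, a conductor-like polarizable continuum model of toluene in place of the gas phase moves the barrier, counted from the reactant at its lowest located minimum, by 0.4 kcal/mol: the two values count as about the same. Finally, at B3LYP-D3(BJ)/def2-SVP, in electronic energy, the SMD (solvation model based on density) continuum model of toluene in place of the gas phase moves the barrier, counted from the reactant at its lowest located minimum, by 0.5 kcal/mol: the two values count as about the same.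

Where does the step lead? The path closes with a -38.0 kcal/mol reaction energy between the minima at the two ends of the path, in electronic energy at ωB97M-V/def2-TZVP//B3LYP-D3(BJ)/def2-SVP in the gas phase. The geometry's own method gives a -43.1 kcal/mol reaction energy between the minima at the two ends of the path, in electronic energy at B3LYP-D3(BJ)/def2-SVP in the gas phase. The products show a -35.7 kcal/mol reaction energy between the separate, relaxed molecules of the two sides, in electronic energy at ωB97M-V/def2-TZVP//B3LYP-D3(BJ)/def2-SVP in the gas phase. The blind forecast of -68.0 kcal/mol for the reaction energy in electronic energy between the separate, relaxed molecules of the two sides at ωB97M-V/def2-TZVP//B3LYP-D3(BJ)/def2-SVP in the gas phase came out 32.3 kcal/mol too low.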